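What the forecaster could see was the drawn reaction: the structures on both sides, the bonds that change, the level and the medium. It could see no number of the calculation, neither an energy nor a length. The reaction as drawn is `C[N:9]([Cl:8])[B-:2]1([c:4]2cc(F)cc(F)c2)OCCO1>>C[N:9]([B:2]1OCCO1)[c:4]1cc(F)cc(F)c1.[Cl-:8]`. As drawn, from left to right, this step is a shift of carbon from boron to nitrogen with loss of chloride.

Reading the left side gives the starting facts. B2 carries the formal negative charge and four substituents: N9, C4 and the two oxygens of a five-membered ring whose other two members are carbons. N9 bears a methyl group, Cl8 and B2. C4 is the ring carbon of a difluorophenyl group, and the two fluorines stand meta to it. Three bonds change: C4-N9 forms, while C4-B2 and N9-Cl8 break. On the right side, B2 is neutral and three-coordinate, bonded to N9 and to the two ring oxygens. N9 now bears the aryl ring through C4, and chloride stands apart as a free anion.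

From these structures the forecaster reasoned that the four-coordinate boron would leave C4-B2 polarised toward carbon. It thought that C4 would be ready to act as an internal nucleophile. It judged that the chlorine would make N9 electrophilic and that N9-Cl8 would be a weak bond. The forecaster argued that chloride would be a good leaving group and that the polar ether medium would stabilise it well. It reasoned that the step would have a strong driving force, since a charged boron centre and a weak bond would give way to a neutral product and a solvated chloride. The forecaster inferred a barrier height from the good leaving group and the strong driving force. It concluded that the same two features would give an early transition state. In that transition state C4-B2 should be only slightly lengthened beyond its normal value. N9-Cl8 should be stretched but short of broken, and the forecaster pictured a value for each of these two lengths.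

The calculation now takes over, and the energies come in. What follows is electronic energy with zero-point energy at M06-2X/def2-TZVP on geometries from B3LYP-D3(BJ)/ma-def2-SVP (with p functions on hydrogen) in a conductor-like polarizable continuum model of tetrahydrofuran, with each barrier counted from the reactant at its lowest located minimum, wherever nothing else is named; the geometries were optimised in that medium too. The overall step comes with a reaction energy of -60.5 kcal/mol at M06-2X/def2-TZVP//B3LYP-D3(BJ)/ma-def2-SVP (with p functions on hydrogen) in a conductor-like polarizable continuum model of tetrahydrofuran, in electronic energy with zero-point energy, between the separate, relaxed molecules of the two sides. How high is the barrier, and what does the medium contribute? The barrier, counted from the reactant at its lowest located minimum, falls by 6.4 kcal/mol on the way from the gas phase into a conductor-like polarizable continuum model of tetrahydrofuran, at B3LYP-D3(BJ)/ma-def2-SVP (with p functions on hydrogen), both on the geometries optimised in a conductor-like polarizable continuum model of tetrahydrofuran, in electronic energy. Level after level on the same structures (the saddle point and the minima on both sides, from B3LYP-D3(BJ)/ma-def2-SVP (with p functions on hydrogen)), the barrier in electronic energy with zero-point energy above the reactant at its lowest located minimum in a conductor-like polarizable continuum model of tetrahydrofuran reads 12.2 kcal/mol at B3LYP-D3(BJ)/ma-def2-SVP (with p functions on hydrogen), 14.8 kcal/mol at B3LYP-D3(BJ)/def2-TZVP, 22.2 kcal/mol at ωB97M-V/def2-TZVP, 20.5 kcal/mol at ωB97X-D/def2-TZVP and 23.0 kcal/mol at M06-2X/def2-TZVP. The blind forecast of 14.0 kcal/mol for the barrier in electronic energy with zero-point energy above the reactant at its lowest located minimum at M06-2X/def2-TZVP//B3LYP-D3(BJ)/ma-def2-SVP (with p functions on hydrogen) in a conductor-like polarizable continuum model of tetrahydrofuran came out 9.0 kcal/mol too low.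

Next comes the geometry of the saddle point. The path runs in one stage. For the bond between the aryl carbon and boron, the optimised structures have C4-B2 measuring 1.64 Å at the reactant end of the path and C4-B2 measuring 1.76 Å at the transition state. The forecast of 1.84 Å for C4-B2 came out 0.08 Å too long, which counts as a hit. For the bond to chlorine, the path shows N9-Cl8 measuring 1.81 Å at the reactant end of the path and N9-Cl8 measuring 2.43 Å at the transition state. The forecast of 2.02 Å for N9-Cl8 came out 0.41 Å too short. The new bond appears with C4-N9 measuring 2.16 Å and C4-N9 measuring 1.40 Å at the product end of the path.

Two further quantities describe the saddle point; bond orders are Wiberg bond orders in the IAO basis and charges are IAO charges, at B3LYP-D3(BJ)/ma-def2-SVP (with p functions on hydrogen). On the leaving atom, the calculation assigns a charge of -0.12 e on Cl8 at the reactant end of the path and a charge of -0.66 e on Cl8 at the transition state. The nitrogen has a charge of -0.35 e on N9 at the reactant end of the path and a charge of -0.21 e on N9 at the transition state. The migrating carbon has a charge of -0.08 e on C4 at the reactant end of the path and a charge of -0.03 e on C4 at the transition state. The boron has a charge of 0.37 e on B2 at the reactant end of the path and a charge of 0.41 e on B2 at the transition state.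

How far have the three bonds come? The saddle point carries a C4-N9 bond order of 0.29, a C4-B2 bond order of 0.59 and an N9-Cl8 bond order of 0.36. C4-N9 has made 24% of its change in bond order, and C4-B2 has made 30% of its change in bond order. N9-Cl8 has made 61% of its change in bond order. At the transition state, N9-Cl8 is further along than C4-N9, and at the transition state, C4-B2 is less advanced than N9-Cl8. On average the three forming and breaking bonds stand at 38% of their change in bond order at the transition state. As to the position of the saddle point along the path, the blind forecast that the transition state would be early holds: the transition state is early.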